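`C/[C:1](c1ccc(Cl)cc1)=[S+:9]\[O-:7].C[C:2]#[C:4]Br`

Five atoms make up the ring I care about here: C1, S9 and O7 from one partner, C2 and C4 from the other. I read the drawing before I read any energy, and the drawing is this: `C/[C:1](c1ccc(Cl)cc1)=[S+:9]\[O-:7].C[C:2]#[C:4]Br>>C[C@@:1]1(c2ccc(Cl)cc2)[S:9][O:7][C:2](C)=[C:4]1Br`. As drawn, from left to right, this step is a 1,3-dipolar cycloaddition of a sulfine (a thiocarbonyl oxide) to an alkyne.

On the left, C1 carries a methyl group and a para-chlorophenyl ring and is double-bonded to S9. S9 carries O7, and the drawing puts a positive charge on S9 and a negative charge on O7. The other partner is a short alkyne: C2 carries a methyl group, C4 carries a bromine, and a triple bond joins the two carbons. On the right those charges are gone. The five atoms stand in one ring, joined in the order C1, S9, O7, C2, C4 and back to C1.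

Two bonds form, C1-C4 and O7-C2. C1-S9 drops to a single bond. C4-C2 is drawn as a triple bond on the left and as a double bond on the right, with the bromine still on C4 and the methyl group still on C2. C1 ends up as a saturated carbon bearing the methyl group, the aryl ring, S9 and C4, and the product is drawn with one definite configuration at that centre.

Now for the numbers: energies are given in electronic energy at B3LYP-D3(BJ)/def2-SVP in the gas phase, unless something else is named, and a barrier is counted from the complex of the two partners. By bond order is meant the Wiberg bond order in the IAO basis, by charge the IAO charge.

Where do the pairs C1 and C4, O7 and C2 stand on the way up? At 27% of the stretch of the path in which the bonds change the electronic energy at B3LYP-D3(BJ)/def2-SVP in the gas phase is 19.4 kcal/mol above the complex of the two partners, with C1-C4 at 2.40 Å (bond order 0.19), O7-C2 at 2.26 Å (0.19).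

Where does the transition state lie? The transition state lies at 36% of the stretch of the path in which the bonds change.

How far have the bond changes come at that point? Judged by how far the bond changes have come at the transition state, 28% on average (under 40% early, over 60% late), the transition state is early; the per cent of the stretch says where it lies on the way, which is another measure.

How high does the transition state stand? The calculation gives a barrier in electronic energy above the complex of the two partners at B3LYP-D3(BJ)/def2-SVP in the gas phase that comes to 20.3 kcal/mol, and beside it stands a barrier in electronic energy above the complex of the two partners at ωB97M-V/def2-TZVP//B3LYP-D3(BJ)/def2-SVP in the gas phase that comes to 26.6 kcal/mol. The path has a single stage.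

Then the atoms to watch are again C1, C4, O7 and C2: at 73% of the stretch of the path in which the bonds change the electronic energy at B3LYP-D3(BJ)/def2-SVP in the gas phase is 5.6 kcal/mol below the complex of the two partners, with C1-C4 at 1.85 Å (bond order 0.79), O7-C2 at 1.72 Å (0.77). The point at 73% of that stretch is not the path's end: its energy stands 46.8 kcal/mol above the minimum at the product end of the path. The step as a whole has a reaction energy of -52.4 kcal/mol in electronic energy between the minima at the two ends of the path at B3LYP-D3(BJ)/def2-SVP in the gas phase. Oxidised sulfur needs a larger basis than def2-SVP. This step's reaction energy is better taken from ωB97M-V/def2-TZVP, which on the same geometries gives -47.6 kcal/mol.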